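In the reaction as drawn, `[cH:11]1[cH:6][n:7][n:2][cH:8][n:9]1.CC(C)(C)[CH:4]=[CH2:10]>>CC(C)(C)[C@H:4]1[C@@H:8]2[N:2]=[N:7][C@@H:6]([CH:11]=[N:9]2)[CH2:10]1`, a tert-butyl group sits on C4 of the alkene, and the other alkene carbon, C10, is a methylene end. The step drawn here, read from left to right, is a Diels-Alder reaction of an azine with an alkene.

What is the azine, and where does it react? It is a six-membered ring of three carbon and three nitrogen atoms, and each ring carbon bears one hydrogen. Going round the ring, the atoms run C6, N7, N2, C8, N9, C11. The reacting carbons are C6 and C8, and two ring atoms separate them on each path round the ring. C8 stands between the nitrogen atoms N2 and N9, while C6 stands between the nitrogen atom N7 and the carbon atom C11.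

Which bonds form? Two bonds form: C6-C10 and C8-C4. The methylene end joins C6, and the carbon with the tert-butyl group joins C8.

What becomes of the bonds already there? In the alkene, C10-C4 drops to a single bond. In the ring, C6-N7, N2-C8, C8-N9 and C11-C6 each drops to a single bond. N7-N2 rises to a double bond, and C11-N9 rises to a double bond. The two molecules join with no atom lost.

What is new in the product? `CC(C)(C)[C@@H:4]1[CH2:10][C@@H:6]2[CH:11]=[N:9][C@H:8]1[N:2]=[N:7]2` is a bicycle with C6 and C8 as its bridgeheads, each keeping its hydrogen. Three bridges of two atoms link them: N2 and N7, C11 and N9, C4 and C10. C4 now bears the tert-butyl group and one hydrogen.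

Counted from the separated molecules: electronic energies, gas phase, geometries from B3LYP-D3(BJ)/def2-SVP throughout. 21.1 kcal/mol at M06-2X/def2-TZVP, 21.5 kcal/mol at ωB97M-V/def2-TZVP: this step's barrier moves by +0.4 kcal/mol between the two. Eight of ten of the 221 steps of its class computed alike show a move between -0.1 kcal/mol and +0.6 kcal/mol, with a median of +0.3 kcal/mol: this step lies inside that span. Between M06-2X/def2-TZVP and ωB97M-V/def2-TZVP the class's median move is small, +0.3 kcal/mol: on a next step of this class computed alike it is the allowance that counts: 0.4 kcal/mol around the barrier at M06-2X/def2-TZVP with the median added, as in eight of ten or more of these steps. Tried on this step: 21.4 kcal/mol expected, 21.5 kcal/mol found at ωB97M-V/def2-TZVP: off by 0.1 kcal/mol, inside the allowance.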